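`C[N:1]1[C:3](=O)[N:2](O)C[C:5]1=O`

Four bonds are in play, N2-C5, N1-C5, N2-C3 and N1-C3, in the labelled reaction `C[N:1]1[C:3](=O)[N:2](O)C[C:5]1=O>>O=[C:5]1C[N:2]1O.C[N:1]=[C:3]=O`. A class here gathers steps in which the same bonds change; in this step a carbon-nitrogen bond forms, two carbon-nitrogen bonds break and a carbon-nitrogen single bond becomes a double bond; its fellow members are steps that start from one molecule, from a public data set, recomputed here. Of a structure only the changing bonds, and which of them have an atom in common, decide on membership; 10 non-hydrogen atoms is the largest member's size. The reactant `C[N:1]1[C:5](=O)C[N:2](O)[C:3]1=O` is a single five-membered ring, running through N1, C3, N2, a methylene carbon and C5. N1 carries a methyl group and stands between the carbonyl carbons C3 and C5. C3 carries a carbonyl oxygen and lies between N1 and N2. N2 carries a hydroxyl group and is bound to the methylene carbon, and C5 carries the other carbonyl oxygen and is bound to the methylene carbon from the other side. N2-C5 forms across the ring, between two atoms that the methylene carbon separates in the reactant. N1-C5 breaks, N2-C3 breaks, and N1-C3 rises to a double bond. At the saddle point N1, C3, N2 and C5 form a ring of four atoms. The products are `O=[C:5]1C[N:2]1O` and `C[N:1]=[C:3]=O`. In `O=[C:5]1C[N:2]1O` a new three-membered ring joins N2, C5 and the methylene carbon, with the hydroxyl group on N2 and the carbonyl oxygen on C5. The other product is methyl isocyanate, in which C3 bears double bonds to N1 and to its oxygen. On geometries from B3LYP-D3(BJ)/def2-SVP throughout: electronic energies in the gas phase, with barriers from the minimum at the reactant end of the path. This step's barrier is 87.6 kcal/mol at B3LYP/def2-SVP and 87.8 kcal/mol at B3LYP-D3(BJ)/def2-SVP: it moves by +0.2 kcal/mol. That move has a median of -0.7 kcal/mol in its class (162 steps computed alike) and runs from -1.6 kcal/mol to +0.2 kcal/mol in eight of ten: this step lies at the upper edge of that span. A median move of -0.7 kcal/mol is less than the scatter around it: the allowance counts for more than the median; for a next step of this class computed alike, add the class's median to its barrier at B3LYP/def2-SVP and allow 0.9 kcal/mol either way for the barrier at B3LYP-D3(BJ)/def2-SVP: in the class itself that held for eight of ten or more of the steps. Taken as it is, this step's barrier at B3LYP/def2-SVP misses the one at B3LYP-D3(BJ)/def2-SVP by 0.2 kcal/mol; the class's median added gives a sum of 86.9 kcal/mol, 0.9 kcal/mol away: within the allowance; here the barrier at B3LYP/def2-SVP taken as it is lies nearer than the sum. This step is itself among the 162 steps counted.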